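To break in `F[C:1]1=[CH:4][CH:7]=[CH:9][CH2:8][S:5]1>>F[C:1](/[CH:4]=[CH:7]\[CH:9]=[CH2:8])=[S:5]`: S5-C8. To make between new atom pairs: nothing. As drawn, from left to right, this step is a six-electron ring opening of a 2H-thiopyran, in which the bond from sulfur to the saturated ring carbon breaks, to an open-chain thiocarbonyl compound with a cis middle double bond. The reactant is a six-membered ring, five carbons and one sulfur. C1 sits between S5 and C4 and carries the fluorine; C8 is the methylene carbon, joined to S5 and C9. Drawn double bonds in the ring: C4-C1 and C9-C7. With S5-C8 broken, the ring is open, and the rest runs along the chain: S5-C1 rises to a double bond, C4-C1 drops to a single bond, C7-C4 rises to a double bond, C9-C7 drops to a single bond, C8-C9 rises to a double bond. New in the open chain: S5 now bears only C1, and C8 is a methylene end on C9. The geometries come from B3LYP-D3(BJ)/def2-SVP; the barriers, electronic energies in the gas phase, count from the reactant at its lowest located minimum. At B3LYP/def2-SVP this step's barrier is 20.9 kcal/mol, at B3LYP-D3(BJ)/def2-SVP 20.8 kcal/mol: a move by -0.1 kcal/mol. Computed alike, 290 steps of its class show a median move of +0.1 kcal/mol; eight of ten moves range from -0.1 kcal/mol to +0.5 kcal/mol: this step lies at the lower edge of that span. At +0.1 kcal/mol the class's median move adds little, so the allowance matters most; take what B3LYP/def2-SVP gives for the barrier of a next step computed alike, add the class's median, and the result estimates the B3LYP-D3(BJ)/def2-SVP barrier within an allowance of 0.4 kcal/mol: in eight of ten cases or more a counted step stayed within the allowance. If nothing is added, this step's barrier at B3LYP/def2-SVP is 0.1 kcal/mol off the one at B3LYP-D3(BJ)/def2-SVP; the sum comes to 21.0 kcal/mol with the median, 0.2 kcal/mol away: within the allowance; here the barrier at B3LYP/def2-SVP taken as it is lies nearer than the sum. This step belongs to the 290 steps counted. With the geometries unchanged, a better level, ωB97M-V/def2-TZVP, gives this step a barrier of 28.3 kcal/mol.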